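Which groups sit on the reacting atoms? You can read that straight off the drawing: `[CH2:7]=[NH+:3][CH2-:4].CC(C)[C:8](C)=[CH2:6]>>CC(C)[C@@:8]1(C)[CH2:4][NH:3][CH2:7][CH2:6]1`. The step drawn here, read from left to right, is a 1,3-dipolar cycloaddition of an azomethine ylide to an alkene. What do you have on the left? Two molecules. In the ylide, C7 is a methylene end, double-bonded to N3; N3 carries one hydrogen and the formal positive charge; C4, bonded to N3, is a methylene carbon with the formal negative charge. In the alkene, C6 is a methylene end, double-bonded to C8, and C8 carries a methyl group and an isopropyl group. And on the right? One molecule, a ring of five atoms: C8, C4, N3, C7 and C6. Which bonds are new? C7-C6 forms, and C4-C8 forms. What is gone? C7-N3 drops to a single bond, and C6-C8 drops to a single bond. The product carries no formal charge, and C8 is drawn as a stereocentre of one configuration. A reaction energy is the difference between the separate, relaxed molecules of the two sides; all energies are electronic energies in the gas phase; one set of geometries, optimised at B3LYP-D3(BJ)/def2-SVP, serves both levels. From B3LYP/def2-SVP to B3LYP-D3(BJ)/def2-SVP this step's reaction energy goes from -55.5 kcal/mol to -63.5 kcal/mol, a shift of -8.0 kcal/mol. For this class (449 counted steps), the same change of level shifts the reaction energy by -8.0 kcal/mol in the median, by -9.3 kcal/mol to -6.5 kcal/mol in eight of ten; this step, one of those counted, lies inside that span. For a further step in this class, take 8.0 kcal/mol off its reaction energy at B3LYP/def2-SVP to estimate the one at B3LYP-D3(BJ)/def2-SVP, usually to within 1.5 kcal/mol (how far that span reaches from its median); that margin is on the change of level alone. Worked on this step, -55.5 kcal/mol less 8.0 kcal/mol makes -63.5 kcal/mol: the value at B3LYP-D3(BJ)/def2-SVP, to the tenth.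

How often such an estimate holds was counted on some computed cases of the class; for further cases it may hold less often.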